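Let us start with what stands on the board: `NC(=O)[C:9](/[CH:1]=[CH:3]/COC[CH:6]=[CH2:2])=[CH2:8]>>NC(=O)[C:9]1=[CH:1][C@@H:3]2COC[C@@H:6]2[CH2:2][CH2:8]1`. The amide group sits on C9. C9 carries the methylene end C8 and is joined to C1, and C1 is double-bonded to C3. C3 bears a tether made of a methylene, an ether oxygen and a second methylene, and that tether runs to C6. C6 is double-bonded to the terminal carbon C2, which bears no other group. Two bonds form, C3-C6 and C8-C2. In the drawing C1-C9 rises to a double bond, while C3-C1, C9-C8 and C6-C2 each drop to a single bond. The product holds a six-membered ring fused to a five-membered ring, and the ether oxygen sits in the five-membered one.

The step drawn here, read from left to right, is an intramolecular Diels-Alder reaction.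

Now let us think about what one would expect from these structures. The forecaster reasoned that the amide group would leave the diene electron-poor. It expected a poor electronic match with an alkene that carries no activating group, and it thought the barrier would suffer for that. The tether should preorganise the two ends, and the conjugated amide group should lower the barrier somewhat. The forecaster argued that the tether would keep C3 and C6 close, so that C3-C6 would change before C8-C2. The forecaster pictured a central transition state on a path of a single stage with no hidden intermediate.

Before we walk the path, we fix our terms. For the energies, unless the sentence names something else, read every energy as electronic energy at B3LYP-D3(BJ)/def2-SVP in the gas phase and every barrier as measured from the minimum at the reactant end of the path. By bond order is meant the Wiberg bond order in the IAO basis, by charge the IAO charge.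

We put our fingers on C3-C6 and C8-C2. 24% into the stretch of the path in which the bonds change, the electronic energy at B3LYP-D3(BJ)/def2-SVP in the gas phase stands at 11.8 kcal/mol above the minimum at the reactant end of the path; C3-C6 is 2.54 Å long (bond order 0.11), C8-C2 is 2.42 Å long (0.17).

Where does the transition state lie? The transition state comes at 42% of the stretch of the path in which the bonds change. The blind forecast that the transition state would be central does not hold: judged by how far the bond changes have come at the transition state, 32% on average (under 40% early, over 60% late), the transition state is early; the per cent of the stretch says where it lies on the way, which is another measure. The blind forecast that the path would run in one stage holds: the path has a single stage. As to the sequence, the forecast that C3-C6 would change before C8-C2 along the path has the numbers leaning against it: they put C8-C2 ahead, though not by enough on every measure for a firm call.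

How high is the saddle point? The calculation gives a 19.8 kcal/mol barrier in electronic energy above the minimum at the reactant end of the path at ωB97M-V/def2-TZVP//B3LYP-D3(BJ)/def2-SVP in the gas phase, and beside it stands a 14.6 kcal/mol barrier in electronic energy above the minimum at the reactant end of the path at B3LYP-D3(BJ)/def2-SVP in the gas phase. The blind forecast of 26.0 kcal/mol for the barrier in electronic energy above the minimum at the reactant end of the path at B3LYP-D3(BJ)/def2-SVP in the gas phase came out 11.4 kcal/mol too high.

Let us go on along the path and read C3-C6 and C8-C2 once again. 75% into the stretch of the path in which the bonds change, the electronic energy at B3LYP-D3(BJ)/def2-SVP in the gas phase stands at 6.9 kcal/mol below the minimum at the reactant end of the path; C3-C6 is 2.03 Å long (bond order 0.72), C8-C2 is 1.75 Å long (0.88). The path goes on beyond the point at 75% of that stretch: the energy there is still 35.5 kcal/mol above the minimum at the product end of the path. The calculation finds a reaction energy of -42.4 kcal/mol in electronic energy between the minima at the two ends of the path at B3LYP-D3(BJ)/def2-SVP in the gas phase.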